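Notes to self on what the barrier means for one saddle point. Start with the drawn structures. The ring partner is `N#C[C:2]1=[CH:9]CC[CH:6]=[CH:5]1`, a six-membered ring with a diene running C9, C2, C5, C6; the cyano group sits on C2, and C9 and C6 are each next to a ring methylene. The other partner is `C=C[CH:8]=[O:1]`, where the carbonyl C8 carries a vinyl group and O1 is the carbonyl oxygen. C9-C8 forms and C6-O1 forms, so a bridged ether `C=C[C@@H:8]1[O:1][C@@H:6]2[CH:5]=[C:2](C#N)[C@H:9]1CC2` results. C9-C2 drops to a single bond, C5-C6 drops to a single bond, C8-O1 drops to a single bond, and C2-C5 rises to a double bond. The reacting atoms make a ring of six at the transition state, endo.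

Reading only the structures, the forecaster reasoned that the ring keeps the diene ready to react at no conformational cost. It reasoned that a carbonyl is a poor two-atom partner since its pi bond is strong and polarised. The forecaster argued that the cyano group pulls electron density from the diene, so the orbital match should be poor and the climb should exceed that of an all-carbon case. For the reaction energy it expected heat release from two pi bonds becoming two sigma bonds, but it expected lost conjugation in both partners and the bicyclic frame to take some of that back.

Conventions before any energy: the level is ωB97M-V/def2-TZVP//B3LYP-D3(BJ)/def2-SVP in the gas phase and the energies are given in electronic energy, unless something else is named; a barrier is counted from the separated molecules. For this saddle point the calculation finds a barrier in electronic energy above the separated molecules at ωB97M-V/def2-TZVP//B3LYP-D3(BJ)/def2-SVP in the gas phase that comes to 25.6 kcal/mol. On the height of the climb: the blind forecast of 32.0 kcal/mol for the barrier in electronic energy above the separated molecules at ωB97M-V/def2-TZVP//B3LYP-D3(BJ)/def2-SVP in the gas phase lies 6.4 kcal/mol over the calculated value. The product side comes out with a -18.4 kcal/mol reaction energy in electronic energy between the separate, relaxed molecules of the two sides at ωB97M-V/def2-TZVP//B3LYP-D3(BJ)/def2-SVP in the gas phase. The blind forecast of -14.0 kcal/mol for the reaction energy in electronic energy between the separate, relaxed molecules of the two sides at ωB97M-V/def2-TZVP//B3LYP-D3(BJ)/def2-SVP in the gas phase lies 4.4 kcal/mol over the calculated value.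

Now the kind of energy, one at a time. With vibrations in their ground state, going from electronic energy to electronic energy with zero-point energy at B3LYP-D3(BJ)/def2-SVP in the gas phase raises the barrier, counted from the separated molecules, by 1.7 kcal/mol. For the thermal step, going from electronic energy to enthalpy at B3LYP-D3(BJ)/def2-SVP in the gas phase moves the barrier, counted from the separated molecules, by 0.9 kcal/mol, which counts as about the same. The free energy of activation is the free-energy difference between the saddle point and the chosen starting point, with thermal and entropy terms included at a stated temperature and standard state. The harmonic treatment yields a barrier in free energy (harmonic, 1 atm) above the separated molecules at ωB97M-V/def2-TZVP//B3LYP-D3(BJ)/def2-SVP in the gas phase that comes to 40.2 kcal/mol. Treating the low modes differently leads to a barrier in free energy (low modes after Grimme, 1 atm) above the separated molecules at ωB97M-V/def2-TZVP//B3LYP-D3(BJ)/def2-SVP in the gas phase that comes to 40.8 kcal/mol.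

Now the level of theory: keeping the structures of the saddle point and of the minima on both sides as B3LYP-D3(BJ)/def2-SVP gave them, the barrier in electronic energy above the separated molecules in the gas phase is 19.8 kcal/mol at B3LYP-D3(BJ)/def2-SVP, 24.4 kcal/mol at M06-2X/6-311+G(d,p), 20.8 kcal/mol at PBE0-D3(BJ)/def2-TZVP, 24.2 kcal/mol at ωB97X-D/def2-SVP and 25.6 kcal/mol at ωB97M-V/def2-TZVP. Against the geometry's own level, going from B3LYP-D3(BJ)/def2-SVP to M06-2X/6-311+G(d,p)//B3LYP-D3(BJ)/def2-SVP, in electronic energy in the gas phase, raises the barrier, counted from the separated molecules, by 4.6 kcal/mol. Likewise, going from B3LYP-D3(BJ)/def2-SVP to ωB97X-D/def2-SVP//B3LYP-D3(BJ)/def2-SVP, in electronic energy in the gas phase, raises the barrier, counted from the separated molecules, by 4.4 kcal/mol.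

Back to the standard state, the number I will probably quote is a barrier in free energy (harmonic, 1 M) above the separated molecules at ωB97M-V/def2-TZVP//B3LYP-D3(BJ)/def2-SVP in the gas phase that comes to 38.3 kcal/mol.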